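`c12c(nc(C)n(c1=O)-c1ccc(C(F)(F)F)cc1)ccc[n:4]2.C(=C)[CH2:3][Br:1]`

How high is the barrier when the ring nitrogen N4 of the substrate attacks carbon C3 of the allyl bromide? Begin with the step as drawn: `c12c(nc(C)n(c1=O)-c1ccc(C(F)(F)F)cc1)ccc[n:4]2.C(=C)[CH2:3][Br:1]>>c1cc2nc(n(-c3ccc(cc3)C(F)(F)F)c(=O)c2[n+:4]([CH2:3]C=C)c1)C.[Br-:1]`. The change drawn is a halide displacement at carbon by a pyridine-type nitrogen.

What can you read off these structures? Which bond has to form? N4-C3 forms. Which bond has to break? C3-Br1 breaks. Now look at the neighbours. N4 sits in a six-membered ring and bears no hydrogen; one of its ring neighbours is a fusion carbon, and that carbon carries the carbonyl carbon. The aryl ring with the trifluoromethyl group stands on the nitrogen of the other ring. C3 is a methylene carbon between the vinyl group and bromine. In the product, N4 carries a formal positive charge and bromine has become bromide.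

So how long are the two bonds at the saddle point? In the reactant you find C3-Br1 measuring 1.96 Å at the path's start. The transition state has 1.85 Å for N4-C3 and 2.71 Å for C3-Br1 in the transition structure. The product shows N4-C3 measuring 1.49 Å at the path's product end.

And what do those lengths mean for the bonding? Here charges and Wiberg bond orders were computed with GFN2-xTB. The transition state has a bond order of 0.53 for N4-C3 at the saddle beside a bond order of 0.25 for C3-Br1.

Which partner supplies the electrons? Here the substrate has given up charge at the transition state, and the allyl bromide has taken up charge at the saddle point.

Now back to your opening question, the height. Energies and structures were obtained with OrbMol v2, which is a neural network potential. For the numbers in this step, the scale is gas-phase electronic energy, from the two partners' complex, except where stated. The computation finds a barrier of 36.7 kcal/mol. The path began from a single starting conformer. The potential mimics ωB97M-V in def2-TZVPD.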